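`C[CH:7](C)[CH:3]=O.N[CH:2](N)O`

What does this step do to its bonds, how far and which way is its barrier corrected, and what margin belongs on a further step of its class? The ring of atoms in which the bonds change at the saddle point has four members, C2, H2, C7 and C3, and the reaction is `C[CH:7](C)[CH:3]=O.N[CH:2](N)O>>N[C:2](N)(O)[CH:3]=O.C[CH2:7]C`. What changes in this step is this: a carbon-carbon bond forms, a carbon-hydrogen bond forms, a carbon-carbon bond breaks and a carbon-hydrogen bond breaks; the class of this step holds steps that start from two molecules, taken from a public data set and computed anew, that share one pattern of such changes with it. In the steps of one class the same bonds change and the same ones share an atom; the members have at most 10 non-hydrogen atoms. One reactant is isobutyraldehyde, `C[CH:7](C)[CH:3]=O`. Its carbonyl carbon C3 bears one hydrogen and a doubly bonded oxygen, and its remaining bond goes to C7, a carbon with two methyl groups and one hydrogen. The other reactant is diaminomethanol, `N[CH:2](N)O`, built on a single carbon, C2, which bears two amino groups, one hydroxyl group and the hydrogen H2. All four species are drawn neutral. C2-H2 breaks at the carbon with the two nitrogens and the oxygen, and C7-C3 breaks between the carbonyl carbon and the branched carbon. C2-C3 forms as the new carbon-carbon bond, and C2 now bears the formyl group in `N[C:2](N)(O)[CH:3]=O`. H2-C7 forms as the new carbon-hydrogen bond, and C7 now bears the former H2 between its two methyl groups in propane, `C[CH2:7]C`. B3LYP-D3(BJ)/def2-SVP for energies, geometries and harmonic frequencies alike, ideal gases at 298.15 K and 1 atm each; in this class two molecules meet at the saddle point, and barriers count from the separated molecules. The Gibbs free energy of activation is the electronic barrier plus the changes in zero-point energy and thermal enthalpy, plus the entropy term, which is minus the temperature times the change in entropy. This step's barrier goes from 69.2 kcal/mol in electronic energy to 78.8 kcal/mol in free energy: by +9.6 kcal/mol. The entropy term alone comes to +11.7 kcal/mol: at the saddle point two molecules move as one unit, and free motion has turned into vibration. 85 steps counted for the class: a median correction of +9.8 kcal/mol, four in five between +8.4 kcal/mol and +11.1 kcal/mol; this step's correction lies inside that range. An estimate for a further step of the class: its electronic barrier and 9.8 kcal/mol on top, give or take 1.4 kcal/mol; at least four counted steps in five bear that out. Applied here the rule yields 79.0 kcal/mol, the calculation 78.8 kcal/mol; that leaves 0.2 kcal/mol, which is inside the margin. B3LYP-D3(BJ)/def2-SVP puts this step's electronic barrier too low: on the same geometries ωB97M-V/def2-TZVP gives 80.9 kcal/mol.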